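`FC(F)[C:8]#[N+:5][S-:9].COC(=O)[C:4](SC)=[CH2:3]`

A difluoromethyl group sits on C8 of the one molecule, a methyl ester and a methylsulfanyl group sit on C4 of the other, and C3, next to C4, is an unsubstituted methylene end: `FC(F)[C:8]#[N+:5][S-:9].COC(=O)[C:4](SC)=[CH2:3]>>COC(=O)[C@:4]1(SC)[S:9][N:5]=[C:8](C(F)F)[CH2:3]1`. The step drawn here, read from left to right, is a 1,3-dipolar cycloaddition of a nitrile sulfide to an alkene. In `FC(F)[C:8]#[N+:5][S-:9]` the chain of reacting atoms runs C8, N5, S9. C8 carries the difluoromethyl group and is triply bonded to N5; N5 bears a formal positive charge; S9, at the end of the chain, bears a formal negative charge and is singly bonded to N5. In `COC(=O)[C:4](SC)=[CH2:3]` C3 and C4 share the double bond. C3 carries two hydrogens, and C4 carries the methylsulfanyl group through its sulfur atom and the ester through its carbonyl carbon. Two bonds form in the step. C8-C3 joins the carbon end of the chain to the methylene end, and S9-C4 joins the sulfur end to the substituted alkene carbon. C8-N5 drops to a double bond, and C3-C4 drops to a single bond. Nothing breaks as drawn, and the sulfur-nitrogen bond stays in place. In the transition state of the step, the ester carbonyl group is s-trans to the C3-C4 double bond. The neutral product `COC(=O)[C@:4]1(SC)[S:9][N:5]=[C:8](C(F)F)[CH2:3]1` holds a new five-membered ring of C3, C4, S9, N5 and C8. C4 is now a stereocentre bearing S9, C3, the ester and the methylsulfanyl group, and C8 bears the difluoromethyl group and C3 and is doubly bonded to N5. Gas phase, electronic energies, barriers from the complex of the two partners; the geometries come from B3LYP-D3(BJ)/def2-SVP. A complex of the two molecules lies 10.0 kcal/mol below them at B3LYP-D3(BJ)/def2-SVP, and the saddle point 7.5 kcal/mol below them: counted from the separated molecules the barrier would be negative, so the barriers here count from the complex. The depth of the complex is no sharp number here: in a double-zeta basis close partners borrow each other's basis functions, and that lowers both the complex and the transition state by a few kcal/mol against the separated molecules. From B3LYP-D3(BJ)/def2-SVP to ωB97M-V/def2-TZVP this step's barrier goes from 2.5 kcal/mol to 6.6 kcal/mol: by +4.1 kcal/mol. Over 667 steps of the class, computed alike, that change has a median of +2.8 kcal/mol; its middle eight tenths run from +1.7 kcal/mol to +4.0 kcal/mol: this step lies over the upper end of that span. What to allow for on a next step of this class computed alike: 1.2 kcal/mol around the barrier at B3LYP-D3(BJ)/def2-SVP with the class's median added, as in eight of ten or more of these steps. This step's own sum, 5.3 kcal/mol, misses its barrier at ωB97M-V/def2-TZVP by 1.3 kcal/mol: more than the allowance; without the median added the miss is 4.1 kcal/mol; this step is itself among the 667 steps counted.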